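Bonds to make and break, by atom label, in this step: `C[C:1](C)=[N:9][CH:7]=[C:4]=N>>[H]/N=[C:4]1/[CH:7]=[N:9][C:1]1(C)C`. This step is classed by the bonds that change in it: a carbon-carbon bond forms, a carbon-nitrogen single bond becomes a double bond, a carbon-carbon double bond becomes a single bond and a carbon-nitrogen double bond becomes a single bond; the other members are steps that start from one molecule, taken from a public data set and computed anew, that share this pattern. The sorting looks at the changing bonds and at which of them share an atom, at nothing beyond in the molecule; the members hold up to 10 non-hydrogen atoms. The reactant is one open chain. At one end, C1 carries two methyl groups and a double bond to N9. N9 has a single bond to C7, and C7 carries one hydrogen and a double bond to C4. Besides C7, C4 holds a double bond to a terminal nitrogen, and that nitrogen carries one hydrogen. C1 and C4 are linked through N9 and C7 and share no direct bond. In the step, C1-C4 forms. C7-C4 drops to a single bond, C7-N9 rises to a double bond, and C1-N9 drops to a single bond. At the saddle point the reacting atoms C1, C4, C7 and N9 form a ring of four atoms. The product `[H]/N=[C:4]1/[CH:7]=[N:9][C:1]1(C)C` is a four-membered ring made of those same atoms, with C1 bearing the two methyl groups, C7 its hydrogen, and C4 the double-bonded nitrogen with its hydrogen, outside the ring. The geometries come from B3LYP-D3(BJ)/def2-SVP; the barriers, electronic energies in the gas phase, count from the minimum at the reactant end of the path. At B3LYP-D3(BJ)/def2-SVP this step's barrier is 35.2 kcal/mol, at ωB97M-V/def2-TZVP 35.7 kcal/mol: a move by +0.5 kcal/mol. Over 289 steps of the class, computed alike, that change has a median of -0.8 kcal/mol; its middle eight tenths run from -3.4 kcal/mol to +0.7 kcal/mol: this step lies inside that span. Here the allowance outweighs the class's median move, -0.8 kcal/mol; for a next step computed alike expect the barrier at ωB97M-V/def2-TZVP within 2.6 kcal/mol of its barrier at B3LYP-D3(BJ)/def2-SVP plus the class's median: in the class itself that held for eight of ten or more of the steps. This step's own barriers, 35.2 kcal/mol at B3LYP-D3(BJ)/def2-SVP and 35.7 kcal/mol at ωB97M-V/def2-TZVP, differ by 0.5 kcal/mol; the sum with the median, 34.4 kcal/mol, is 1.3 kcal/mol off, within the allowance; here the barrier at B3LYP-D3(BJ)/def2-SVP taken as it is lies nearer than the sum. This step is one of the 289 steps counted.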